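Can you take me along this reaction, from the structures to the ring it closes?

Gladly, and we start with what is drawn. The reaction reads `C=CC[N+:8](=[CH2:9])[O-:3].CC(=O)[C:7](C)=[CH2:4]>>C=CC[N:8]1[CH2:9][C@@:7](C)(C(C)=O)[CH2:4][O:3]1`.

Take the left partner, `C=CC[N+:8](=[CH2:9])[O-:3]`. Its nitrogen N8 carries an allyl group, and that chain stays untouched from one side of the arrow to the other. N8 bears a formal positive charge and is double-bonded to C9, a methylene end, and it holds O3, which bears a formal negative charge. So C9, N8 and O3 form a chain with a carbon at one end and an oxygen at the other.

Now the right partner, `CC(=O)[C:7](C)=[CH2:4]`. Its double bond joins C4, a methylene end, to C7, and C7 carries two groups, a methyl group and an acetyl group. All substituents of this alkene therefore sit on C7.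

Compare the right side of the arrow, `C=CC[N:8]1[CH2:9][C@@:7](C)(C(C)=O)[CH2:4][O:3]1`. C9 is joined to C7 and O3 to C4, so two new bonds form, C9-C7 and O3-C4. C9-N8 drops to a single bond, and C7-C4 drops to a single bond. N8, C9, C7, C4 and O3 make up a five-membered ring, with nitrogen and oxygen next to each other in it, and C7 is a ring carbon bearing both the methyl group and the acetyl group. The formal charges on N8 and O3 are gone.

As drawn, from left to right, this step is a 1,3-dipolar cycloaddition of a nitrone to an alkene.

To follow this step we need a yardstick for energies and one for bonds. Unless something else is named, barriers are counted from the complex of the two partners and given in electronic energy, in the gas phase, at B3LYP-D3(BJ)/def2-SVP. By bond order is meant the Wiberg bond order in the IAO basis, by charge the IAO charge.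

The atoms to watch are C9 and C7 on one side and O3 and C4 on the other. In the calculation, 3% of the way along the stretch of the path in which the bonds change, the electronic energy at B3LYP-D3(BJ)/def2-SVP in the gas phase lies 2.3 kcal/mol above the complex of the two partners; C9-C7 measures 2.79 Å (bond order 0.05), O3-C4 measures 2.40 Å (0.11).

Where does the transition state lie? The transition state lies at 51% of the stretch of the path in which the bonds change.

How high is the barrier there? The calculation yields a barrier that comes to 10.6 kcal/mol in electronic energy above the complex of the two partners at B3LYP-D3(BJ)/def2-SVP in the gas phase. Beside it stands a barrier that comes to 12.5 kcal/mol in electronic energy above the complex of the two partners at ωB97M-V/def2-TZVP//B3LYP-D3(BJ)/def2-SVP in the gas phase.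

How far have the two forming bonds come at that transition state? The two forming bonds have made 42% of their change in bond order at the transition state, on average: by that measure (under 40% early, over 60% late) it is central; where it lies on the way, in per cent of the stretch, is another measure. The path runs in one stage.

Now turn back to C9-C7 and O3-C4. 75% of the way along the stretch of the path in which the bonds change, the electronic energy at B3LYP-D3(BJ)/def2-SVP in the gas phase lies 3.2 kcal/mol above the complex of the two partners; C9-C7 measures 2.02 Å (bond order 0.60), O3-C4 measures 1.63 Å (0.79). From the point at 75% of that stretch the energy has 21.4 kcal/mol yet to fall to the minimum at the product end of the path. The step as a whole has a reaction energy of -18.2 kcal/mol in electronic energy between the minima at the two ends of the path at B3LYP-D3(BJ)/def2-SVP in the gas phase.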